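`CC(C)(C)C[CH2:6][OH:7]`

H6a-H6b has to be made, C6-H6a and C6-H6b have to be broken, and you can read all three off this reaction: `CC(C)(C)C[CH2:6][OH:7]>>[H]/[O+:7]=[C-:6]/CC(C)(C)C.[H][H]`. This step is classed by the bonds that change in it: a hydrogen-hydrogen bond forms, two carbon-hydrogen bonds break and a carbon-oxygen single bond becomes a double bond; the other members are steps that start from one molecule, taken from two public data sets and computed anew, that share this pattern. Of a structure only the changing bonds, and which of them have an atom in common, decide on membership; 8 non-hydrogen atoms is the largest member's size.

Now look at the reactant with me. What is it? It is an open-chain alcohol: a tert-butyl group joined to a methylene carbon, which is joined to C6, and C6 carries the hydroxyl oxygen O7. What does C6 bear? It has four neighbours: that methylene carbon, O7, H6b and H6a. One molecule enters this step and two molecules stand on the product side. What is the small one? H6b and H6a both sit on C6 in the reactant, and in this product they are bonded to each other as dihydrogen. And what is new in the large one? C6-O7 rises to a double bond. C6 now bears no hydrogen, just O7 and the methylene carbon, and it is drawn with a formal negative charge. O7 bears its one hydrogen and is drawn with a formal positive charge, so you are reading a charge-separated drawing of a hydroxycarbene. Which atoms make up the ring at the saddle point? C6, H6b and H6a form a ring of three there, and O7 lies outside it.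

The two barriers are taken from the minimum at the reactant end of the path; one level serves throughout, B3LYP-D3(BJ)/def2-SVP, for geometries and harmonic frequencies too; free energies are for an ideal gas at 1 atm, 298.15 K; in this class one molecule passes through the saddle point. Three terms lead from the electronic barrier to the free energy of activation: zero-point energy, thermal enthalpy, and minus the temperature times the entropy, each as a change. In free energy the barrier of this step reads 79.2 kcal/mol, in electronic energy 85.8 kcal/mol: they differ by the correction, -6.6 kcal/mol. Taken alone the entropy term amounts to -0.2 kcal/mol; with one molecule, translation is kept and rotation nearly so, and what changes is vibration. -6.5 kcal/mol is the median correction over 64 of the class's steps, and -7.2 kcal/mol to -6.1 kcal/mol holds four in five of them; the step told here lies inside that range. On a further step of the class take 6.5 kcal/mol off the electronic barrier and keep a margin of 0.7 kcal/mol: that held in at least four of five counted steps. 85.8 kcal/mol less 6.5 kcal/mol leaves 79.3 kcal/mol; computed: 79.2 kcal/mol; the gap, 0.1 kcal/mol, lies inside the margin.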